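In the drawing `CC[C:8]#[N+:5][CH2-:2].COC(=O)C[C:4]#[CH:7]>>CC[C:8]1=[N:5][CH2:2][C:4](CC(=O)OC)=[CH:7]1`, an ethyl group sits on C8, the carbon triple-bonded to N5. N5 also carries C2, a methylene end with a formal negative charge. Partner A is `[CH2-:2][N+:5]#[C:8]CC`, which bears C2, N5 and C8, and partner B is `[CH:7]#[C:4]CC(=O)OC`, which bears C4 and C7. In partner B, C7 is the terminal carbon of the triple bond and bears a hydrogen, while C4 carries a methylene group that leads on to a methyl ester. The step drawn here, read from left to right, is a 1,3-dipolar cycloaddition of a nitrile ylide to an alkyne. Two bonds form, C8-C7 and C2-C4. C7-C4 and C8-N5 are drawn triple on the left and double on the right. The product is a five-membered ring containing one nitrogen.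

The forecaster reasoned that an ester group one saturated carbon away from C4 would polarise the triple bond only weakly. It reasoned that C2 would carry the largest orbital coefficient, which is probably mistaken, as the HOMO of a simple nitrile ylide is usually largest on the nitrile carbon, here C8. The forecaster expected C4 to be slightly poorer in electrons through the inductive pull of the ester. It reasoned that the ethyl group on C8 would hold C8-C7 back a little. The forecaster concluded that C2-C4 should be further along than C8-C7 at the transition state, and it expected C2-C4 to be the shorter of the two there. The forecaster judged the dipole highly reactive, and it expected a low barrier even with this weakly activated alkyne.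

The optimised saddle point shows C8-C7 at 2.44 Å and C2-C4 at 2.55 Å at the transition state. The forecast of 2.50 Å for C8-C7 was 0.06 Å too long, which counts as a hit. For C2-C4, the forecast of 2.22 Å for C2-C4 was 0.33 Å too short. Where on the path does this structure lie? The path runs in one stage, and the saddle point is early.

How far has each bond come? Charges are IAO charges and bond orders are Wiberg bond orders in the IAO basis, at B3LYP-D3(BJ)/def2-SVP. The bond order of C8-C7 at the transition state, 0.21, and that of C2-C4, 0.19, are about the same. On average the two forming bonds stand at 18% of their change in bond order at the transition state, and the calculation assigns a synchronicity of 0.99 at the transition state. On the progress of the two bonds relative to each other, the blind forecast that C2-C4 would be further along than C8-C7 at the transition state does not hold: C2-C4 and C8-C7 are about equally far along at the transition state. Within the partners, the structure carries C7-C4 with a bond order of 2.65 at the transition state and C2-N5 with a bond order of 1.46.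

Which partner gives electrons at this point? Partner A has given up 0.12 e of charge at the transition state, and partner B has taken up 0.12 e of charge at the transition state. Among the frontier orbitals of the separated partners, the gap from the HOMO of partner A to the LUMO of partner B at B3LYP-D3(BJ)/def2-SVP, 5.3 eV, is smaller than the gap from the HOMO of partner B to the LUMO of partner A at B3LYP-D3(BJ)/def2-SVP, 7.2 eV.

How high is the climb to this structure? Unless something else is named, barriers are counted from the separated molecules and given in electronic energy, in the gas phase, at ωB97M-V/def2-TZVP//B3LYP-D3(BJ)/def2-SVP. The calculation gives an 8.0 kcal/mol barrier at ωB97M-V/def2-TZVP//B3LYP-D3(BJ)/def2-SVP in the gas phase, in electronic energy, above the separated molecules. The blind forecast of 10.0 kcal/mol for the barrier in electronic energy above the separated molecules at ωB97M-V/def2-TZVP//B3LYP-D3(BJ)/def2-SVP in the gas phase was 2.0 kcal/mol too high, which counts as a hit. Bending each partner into its shape at the saddle point costs energy, and the electronic distortion energy of partner A at B3LYP-D3(BJ)/def2-SVP in the gas phase, 9.0 kcal/mol, is larger than that of partner B, 6.7 kcal/mol. Set against that cost stands an electronic interaction energy of -9.9 kcal/mol between the two distorted partners at the transition state at B3LYP-D3(BJ)/def2-SVP in the gas phase. Where does the step end? The computed endpoint comes with a reaction energy of -98.2 kcal/mol at ωB97M-V/def2-TZVP//B3LYP-D3(BJ)/def2-SVP in the gas phase, in electronic energy, between the separate, relaxed molecules of the two sides.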